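How does this ring come apart, and in what order do its bonds go?

Let us begin at the reactant end of the path, with the ring still whole: `Cc1ccc(-[c:1]2[n:2][s:3][c:5](=O)[o:4]2)cc1`. Read it atom by atom. C1 is bonded to N2, N2 to S3, S3 to C5, C5 to O4, and O4 back to C1. These five atoms form a five-membered ring. C5 also carries a carbonyl oxygen outside the ring. C1 carries a benzene ring, and that benzene ring has a methyl group at the position opposite.

Now the whole change, read from left to right: `Cc1ccc(-[c:1]2[n:2][s:3][c:5](=O)[o:4]2)cc1>>Cc1ccc([C:1]#[N+:2][S-:3])cc1.O=[C:5]=[O:4]`. The step drawn here, read from left to right, is a loss of carbon dioxide from a 1,3,4-oxathiazol-2-one to a nitrile sulfide.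

Compare the two sides. Two bonds break, C1-O4 and S3-C5. O4 stays on C5, and the carbonyl oxygen stays there too; these three atoms leave as `O=[C:5]=[O:4]`, where C5-O4 rises to a double bond. C1, N2 and S3 remain joined as a chain in `Cc1ccc([C:1]#[N+:2][S-:3])cc1`. There C1-N2 is drawn as a triple bond, N2 bears a formal positive charge and S3 a formal negative charge. The benzene ring and its methyl group are drawn alike on both sides.

Two conventions come in here. Barriers are counted from the minimum at the reactant end of the path; unless something else is named they are given in electronic energy, in the gas phase, at B3LYP-D3(BJ)/def2-SVP. Also, the charges are IAO charges and the bond orders are of Wiberg's kind, in the IAO basis.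

Take the two breaking bonds, C1-O4 and S3-C5, and watch their lengths and bond orders. In the calculation, at 2% of the stretch of the path in which the bonds change the electronic energy at B3LYP-D3(BJ)/def2-SVP in the gas phase is 6.0 kcal/mol above the minimum at the reactant end of the path, with C1-O4 at 1.46 Å (bond order 0.95), S3-C5 at 1.84 Å (0.98).

Where does the transition state lie? The transition state lies at 48% of the stretch of the path in which the bonds change. The calculation assigns it a 33.5 kcal/mol barrier in electronic energy above the minimum at the reactant end of the path at B3LYP-D3(BJ)/def2-SVP in the gas phase. Beside it stands a 41.1 kcal/mol barrier in electronic energy above the minimum at the reactant end of the path at ωB97M-V/def2-TZVP//B3LYP-D3(BJ)/def2-SVP in the gas phase.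

How far have the bond changes come there? Judged by how far the bond changes have come at the transition state, 62% on average (under 40% early, over 60% late), the transition state is late; the per cent of the stretch says where it lies on the way, which is another measure.

Which of C1-O4 and S3-C5 has come further at that point? At the transition state, S3-C5 is less advanced than C1-O4.

Do C1-O4 and S3-C5 change at once or one after the other? Along the path C1-O4 changes before S3-C5. Taking each bond on its own, C1-O4 is half changed at 32% of the stretch of the path in which the bonds change, and S3-C5 is half changed at 48% of that stretch. Along the path the bonds change in one stage.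

Beyond the transition state, stay with C1-O4 and S3-C5. Here, at 73% of the stretch of the path in which the bonds change the electronic energy at B3LYP-D3(BJ)/def2-SVP in the gas phase is 27.7 kcal/mol above the minimum at the reactant end of the path, with C1-O4 at 2.30 Å (bond order 0.07), S3-C5 at 2.44 Å (0.26). The point at 73% of that stretch is not the path's end: its energy stands 19.2 kcal/mol above the minimum at the product end of the path. The calculation assigns the step a reaction energy in electronic energy between the minima at the two ends of the path at B3LYP-D3(BJ)/def2-SVP in the gas phase that comes to 8.5 kcal/mol.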